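The first thought on seeing these two structures goes to the carbon radical: `c1scc(COc2cc(c(cc2)C#N)O[CH:4][c:7]2ccccc2Cl)c1.O(C)C([CH:9]=[CH2:6])=O>>COC([CH:9][CH2:6][C@H:4](Oc1c(ccc(c1)OCc1ccsc1)C#N)[c:7]1ccccc1Cl)=O`. What happens here is an attack of a carbon radical on an alkene with an acceptor group. As drawn, C4 bears a hydrogen, an aryloxy oxygen and a chlorophenyl ring, which it joins through C7. The aryloxy ring carries a cyano group and an ether arm that ends in a thiophene ring. In the methyl acrylate, C6 is the terminal methylene carbon and C9 bears the ester group. C4-C6 forms, the C6-C9 double bond becomes single, and the product has its radical centre on C9.

The forecaster reasoned that the radical at C4 was strongly stabilised by the ring and by the oxygen lone pair. It reasoned that this donation should make the radical nucleophilic and polarity-matched to the alkene. The forecaster argued that the same delocalisation would be costly to lose on pyramidalisation, and it concluded that the addition would be only moderately exothermic. The forecaster judged that the cyano-bearing ring would draw a little on the lone pair. It expected the ortho chlorine to twist its ring somewhat out of plane. These effects were thought to roughly cancel. The forecaster reasoned from simple benzylic radicals adding to acrylates, and it expected a somewhat larger electronic barrier here. It assumed that entropy lost on tightening into the transition state would add a further charge in free energy. The forecaster inferred a value for the barrier from these two terms. It reasoned that a stabilised radical and a moderate exothermicity should place the transition state somewhat later than for reactive alkyl radicals. The forecaster inferred a length for C4-C6 at that transition state.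

The neural network potential OrbMol v2 supplied both energies and geometries. Throughout, gas-phase free energy (298 K, 1 atm, Grimme's treatment of low modes) is meant, counted from the two partners' complex.

For this addition the calculation yields a 12.1 kcal/mol barrier. The blind guess of 12.0 kcal/mol for the barrier lies 0.1 kcal/mol under the calculated value. The step as drawn carries a -9.0 kcal/mol reaction energy, between the two end minima. The start is one located arrangement of the partners, in one conformer, which need not be the lowest.

The alkene carbons appear in the optimised structures with a C6-C9 separation of 1.32 Å in the path's first minimum, a C6-C9 distance of 1.36 Å at the saddle and a C6-C9 distance of 1.48 Å at the path's end. The bond from the radical centre into the chlorinated ring shows C4-C7 of length 1.40 Å at the path's start, a C4-C7 distance of 1.44 Å at the saddle and a C4-C7 distance of 1.51 Å at the product end of the path. The bond that forms comes with C4-C6 of length 1.55 Å at the path's end and a C4-C6 distance of 2.19 Å in the transition state. The forecast of 2.25 Å for C4-C6 is 0.06 Å longer than the calculated value. The potential stands in for ωB97M-V in def2-TZVPD.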